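`CC(C)[C:6]#[N+:7][O-:2].COC[CH:3]=[CH2:8]`

I start where the forecaster started: two molecules, and a ring to be closed between them. The forecaster thought of a three-atom unit adding across an alkene that has one substituent. To the forecaster the methoxymethyl group on the alkene was electronically almost neutral. It reasoned that the alkene would therefore react like a plain one. The forecaster argued that the isopropyl group next to C6 should add something to the barrier by its size. It thought the methoxymethyl group on C3 would do likewise. From that the forecaster expected a barrier somewhat above that of the simplest parent pair. On geometry, the forecaster reasoned that the dipole carbon should engage the alkene more strongly than the oxygen does. It expected the new carbon-carbon contact to be the tighter one and the carbon-oxygen contact to be noticeably longer. Finally, the forecaster expected a strong release of heat, so the saddle point should come early.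

Now I go through it myself, step by step. I name the players: partner A is `CC(C)[C:6]#[N+:7][O-:2]`, which bears O2, C6 and N7, and partner B is `[CH2:8]=[CH:3]COC`, which bears C3 and C8. I read the drawing. C6 carries the isopropyl group and is triply bonded to N7. N7 carries O2. On the other side, C3 carries the methoxymethyl group and C8 is a methylene end. C6-C3 forms. O2-C8 forms. The product is `COC[C@H]1CON=C1C(C)C`, a ring of five atoms as drawn. The whole change is `CC(C)[C:6]#[N+:7][O-:2].COC[CH:3]=[CH2:8]>>COC[C@@H:3]1[C:6](C(C)C)=[N:7][O:2][CH2:8]1`.

I look at the geometry of the saddle point. The reacting atoms form a ring of five atoms there, and the path has a single stage. I take the carbon-carbon contact. The optimised structure has a C6-C3 distance of 2.21 Å at the transition state. On that contact: the forecast of 2.22 Å for C6-C3 is 0.01 Å longer than the calculated value and counts as a hit. For scale, I note a C6-C3 distance of 1.52 Å at the product end of the path.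

I move to the oxygen end. Here the calculation finds an O2-C8 distance of 2.26 Å at the transition state. The forecast of 2.42 Å for O2-C8 is 0.16 Å longer than the calculated value. The finished bond shows an O2-C8 distance of 1.44 Å at the product end of the path.

How far have the bonds come? I need a convention for that: by bond order is meant the Wiberg bond order in the IAO basis, by charge the IAO charge, at B3LYP-D3(BJ)/def2-SVP. With it, C6-C3 has made 32% of its change in bond order at the transition state, and O2-C8 has made 27% of its change in bond order. I also note that on average the two forming bonds stand at 29% of their change in bond order. The old bonds are still there to see: I read C6-N7 with a bond order of 2.11 and C3-C8 with a bond order of 1.63. As to where the saddle point lies, the blind forecast that the transition state would be early holds: the transition state is early.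

What does it cost to get there? I fix the convention for energies: the level is ωB97M-V/def2-TZVP//B3LYP-D3(BJ)/def2-SVP in the gas phase and the energies are given in enthalpy, unless something else is named; a barrier is counted from the complex of the two partners. I split the cost into parts. Bending and stretching each molecule is one part, and the electronic distortion energy of partner B at B3LYP-D3(BJ)/def2-SVP in the gas phase, 6.6 kcal/mol, is smaller than that of partner A, 19.1 kcal/mol. What the two get back from each other is an electronic interaction energy of -18.3 kcal/mol between the two distorted partners at the transition state at B3LYP-D3(BJ)/def2-SVP in the gas phase. The bookkeeping closes: the 19.1 kcal/mol of electronic energy to distort partner A, the 6.6 kcal/mol of electronic energy to distort partner B and the electronic interaction energy of -18.3 kcal/mol between them add up to the barrier of 7.4 kcal/mol in electronic energy above the separated molecules at B3LYP-D3(BJ)/def2-SVP in the gas phase.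

I check the far end of the path. The ring closure comes with a -39.5 kcal/mol reaction energy in enthalpy between the minima at the two ends of the path at ωB97M-V/def2-TZVP//B3LYP-D3(BJ)/def2-SVP in the gas phase.

That leaves the number I wanted from the start. The climb comes out as a barrier of 18.5 kcal/mol in enthalpy above the complex of the two partners at ωB97M-V/def2-TZVP//B3LYP-D3(BJ)/def2-SVP in the gas phase. For this height, the blind forecast of 13.5 kcal/mol for the barrier in enthalpy above the complex of the two partners at ωB97M-V/def2-TZVP//B3LYP-D3(BJ)/def2-SVP in the gas phase lies 5.0 kcal/mol under the calculated value.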